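`C/[C:9](C1OCCO1)=[S+:5]\[O-:3].[CH2:1]=[CH2:7]`

How does this sulfine add to the alkene, and where on the way is the top of the barrier?

Let us begin with the ring of five atoms in which the bonds change: C9, S5, O3, C7 and C1. The reaction as drawn is `C/[C:9](C1OCCO1)=[S+:5]\[O-:3].[CH2:1]=[CH2:7]>>C[C@:9]1(C2OCCO2)[S:5][O:3][CH2:7][CH2:1]1`. The step drawn here, read from left to right, is a 1,3-dipolar cycloaddition of a sulfine (a thiocarbonyl oxide) to an alkene.

Read the left side slowly. In `C/[C:9](=[S+:5]\[O-:3])C1OCCO1`, C9 carries a methyl group and a five-membered ring with two oxygen atoms, and C9 is double-bonded to S5. S5 bears a formal positive charge and O3, attached to it, a formal negative charge. So C9, S5 and O3 stand three in a row, with C9 and O3 at the two ends of that row. In `[CH2:1]=[CH2:7]`, the two methylene carbons C1 and C7 are joined by a double bond.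

Now the right side. In `C[C@@:9]1(C2OCCO2)[CH2:1][CH2:7][O:3][S:5]1`, those same five atoms form a saturated ring that holds one sulfur and one oxygen, with S5 and O3 bonded to each other. C9 still carries its methyl group and its ring with two oxygen atoms, and it is now a stereocentre. The formal charges are gone.

Comparing the two sides, two bonds form: C9-C1 and O3-C7. C9-S5 drops to a single bond, and C1-C7 drops to a single bond.

Two things are open: how high the barrier stands, and where on the path its top lies. One convention for the energies: barriers are counted from the complex of the two partners; unless something else is named they are given in electronic energy, in the gas phase, at B3LYP-D3(BJ)/def2-SVP. One for the bonds: by bond order is meant the Wiberg bond order in the IAO basis, by charge the IAO charge.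

How high is the barrier, then? The calculation gives an 18.9 kcal/mol barrier in electronic energy above the complex of the two partners at B3LYP-D3(BJ)/def2-SVP in the gas phase. Right beside it stands a 27.1 kcal/mol barrier in electronic energy above the complex of the two partners at ωB97M-V/def2-TZVP//B3LYP-D3(BJ)/def2-SVP in the gas phase.

And where does the transition state lie? The transition state comes at 46% of the stretch of the path in which the bonds change. Judged by how far the bond changes have come, the transition state is early. The path has a single stage.

Keep your eye on C9-C1 and on O3-C7. 50% into the stretch of the path in which the bonds change, the electronic energy at B3LYP-D3(BJ)/def2-SVP in the gas phase stands at 18.6 kcal/mol above the complex of the two partners; C9-C1 is 2.13 Å long (bond order 0.45), O3-C7 is 2.19 Å long (0.37).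

Look again at C9-C1 and O3-C7. 96% into that stretch the energy stands at -19.7 kcal/mol; C9-C1 is 1.65 Å long (bond order 0.94), O3-C7 is 1.66 Å long (0.87). The point at 96% of that stretch is not the path's end: its energy stands 19.2 kcal/mol above the minimum at the product end of the path. The step has a reaction energy of -38.9 kcal/mol in electronic energy between the minima at the two ends of the path at B3LYP-D3(BJ)/def2-SVP in the gas phase. The def2-SVP basis is too small for the bonds of oxidised sulfur. With the geometries unchanged, a better level, ωB97M-V/def2-TZVP, gives this step a reaction energy of -33.0 kcal/mol.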